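`C/[N:4]=[C:5](\c1ccc(-c2ccc(F)cc2)cc1)[N:6]=[N+:2]=[N-:8]`

Let us start with what stands on the board. N4 carries a methyl group and is double-bonded to C5. C5 carries a phenyl ring, and that ring bears a fluorophenyl group at its far end. C5 also holds N6, which belongs to the azide chain N6, N2, N8. We write the step out in full: `C/[N:4]=[C:5](\c1ccc(-c2ccc(F)cc2)cc1)[N:6]=[N+:2]=[N-:8]>>C[n:4]1[c:5](-c2ccc(-c3ccc(F)cc3)cc2)[n:6][n:2][n:8]1`.

As drawn, from left to right, this step is an azide-tetrazole ring closure.

The drawn product holds a five-membered ring. The new bond N4-N8 closes it, and no bond breaks.

What would someone with only these structures say? The forecaster pictured the lone pair on N4 attacking the terminal azide nitrogen N8. The forecaster reasoned that N4 would be a decent nucleophile and that N8 would be a good acceptor. The forecaster expected the aryl group on C5 to stabilise the open form slightly and to raise the barrier a little. It also expected part of the barrier to come from a conformational cost and from lone-pair repulsion between N4 and N6. The distant fluorophenyl group should have almost no effect. For the overall energy, the forecaster reasoned that turning the azide bonding pattern into ring bonds would make the step run downhill.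

Before we write any energy, we agree that energies are given in electronic energy at ωB97M-V/def2-TZVP//B3LYP-D3(BJ)/def2-SVP in the gas phase, unless something else is named, and a barrier is counted from the reactant at its lowest located minimum. How high is the saddle point? The calculation arrives at a barrier in electronic energy above the reactant at its lowest located minimum at ωB97M-V/def2-TZVP//B3LYP-D3(BJ)/def2-SVP in the gas phase that comes to 13.8 kcal/mol. The blind forecast of 22.0 kcal/mol for the barrier in electronic energy above the reactant at its lowest located minimum at ωB97M-V/def2-TZVP//B3LYP-D3(BJ)/def2-SVP in the gas phase lies 8.2 kcal/mol over the calculated value.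

That is the bare electronic number, and we can now dress it term by term. Zero-point energy is the vibrational energy that a molecule retains even in its lowest vibrational state. With that term included we reach a barrier in electronic energy with zero-point energy above the reactant at its lowest located minimum at ωB97M-V/def2-TZVP//B3LYP-D3(BJ)/def2-SVP in the gas phase that comes to 13.4 kcal/mol. Going from electronic energy to electronic energy with zero-point energy at B3LYP-D3(BJ)/def2-SVP in the gas phase moves the barrier, counted from the reactant at its lowest located minimum, by 0.4 kcal/mol, which counts as about the same.

Next on the board comes a barrier in enthalpy above the reactant at its lowest located minimum at ωB97M-V/def2-TZVP//B3LYP-D3(BJ)/def2-SVP in the gas phase that comes to 12.9 kcal/mol. Going from electronic energy to enthalpy at B3LYP-D3(BJ)/def2-SVP in the gas phase moves the barrier, counted from the reactant at its lowest located minimum, by 0.9 kcal/mol, which counts as about the same.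

Free energy enters as a barrier in free energy (harmonic, 1 atm) above the reactant at its lowest located minimum at ωB97M-V/def2-TZVP//B3LYP-D3(BJ)/def2-SVP in the gas phase that comes to 14.1 kcal/mol. Changing the standard state, we write a barrier in free energy (harmonic, 1 M) above the reactant at its lowest located minimum at ωB97M-V/def2-TZVP//B3LYP-D3(BJ)/def2-SVP in the gas phase that comes to 14.1 kcal/mol. Treating the low modes differently brings us to a barrier in free energy (low modes after Grimme, 1 atm) above the reactant at its lowest located minimum at ωB97M-V/def2-TZVP//B3LYP-D3(BJ)/def2-SVP in the gas phase that comes to 13.9 kcal/mol. With both changes in place, the board carries a barrier in free energy (low modes after Grimme, 1 M) above the reactant at its lowest located minimum at ωB97M-V/def2-TZVP//B3LYP-D3(BJ)/def2-SVP in the gas phase that comes to 13.9 kcal/mol.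

Where does the count begin? One molecule reacts here. We also count a barrier in electronic energy above the minimum at the reactant end of the path at ωB97M-V/def2-TZVP//B3LYP-D3(BJ)/def2-SVP in the gas phase that comes to 13.8 kcal/mol.

Now to where the step leads. The path closes with a reaction energy in electronic energy between the minima at the two ends of the path at ωB97M-V/def2-TZVP//B3LYP-D3(BJ)/def2-SVP in the gas phase that comes to -23.3 kcal/mol. We also record a reaction energy in electronic energy between the separate, relaxed molecules of the two sides at ωB97M-V/def2-TZVP//B3LYP-D3(BJ)/def2-SVP in the gas phase that comes to -23.3 kcal/mol. Beside these stands a reaction energy in electronic energy between the minima at the two ends of the path at B3LYP-D3(BJ)/def2-SVP in the gas phase that comes to -18.1 kcal/mol. The blind forecast of -15.0 kcal/mol for the reaction energy in electronic energy between the separate, relaxed molecules of the two sides at ωB97M-V/def2-TZVP//B3LYP-D3(BJ)/def2-SVP in the gas phase lies 8.3 kcal/mol over the calculated value.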